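Which bonds have to be made and broken, by atom label, in `Clc1ccc([C:2]#[CH:8])cc1.C[S:4][OH:5]>>C[S@@:4]([C:2](c1ccc(Cl)cc1)=[CH2:8])=[O:5]`?

As drawn, from left to right, this step is a syn addition of a sulfenic acid to an alkyne over five centres, giving the vinyl sulfoxide.

Two bonds form, C8-H5 and C2-S4, and one breaks, O5-H5. C8-C2 is a triple bond on the left and is drawn double on the right.

Two molecules stand on the left. One is `[CH:8]#[C:2]c1ccc(Cl)cc1`, an alkyne whose terminal carbon C8 bears one hydrogen; the inner alkyne carbon C2 is bonded to a benzene ring with chlorine para to that position. The other is `C[S:4][OH:5]`, the sulfenic acid: S4 carries a methyl group and O5, and O5 carries H5.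

One molecule stands on the right: `[CH2:8]=[C:2](c1ccc(Cl)cc1)[S@:4](C)=[O:5]`, the vinyl sulfoxide. H5 passes from O5 to C8, and C8 is now a methylene end with two hydrogens, double-bonded to C2. C2 carries the chlorophenyl ring, C8 and S4. S4 carries the methyl group, C2 and O5, and O5 is drawn doubly bonded to S4 and bears no hydrogen. The drawing gives S4 one definite configuration.

One set of geometries, optimised at B3LYP-D3(BJ)/def2-SVP, serves both levels; electronic energies in the gas phase are used throughout; by reaction energy is meant the difference between the separate, relaxed molecules of the two sides. This step's reaction energy is -28.2 kcal/mol at M06-2X/def2-TZVP and -31.2 kcal/mol at ωB97M-V/def2-TZVP; the shift is -3.0 kcal/mol. Over 289 counted steps of this class, the median shift is -2.9 kcal/mol, with eight of ten between -3.4 kcal/mol and -2.6 kcal/mol; this step, one of those counted, lies inside that span. With a further step of this class in hand, its reaction energy at M06-2X/def2-TZVP less 2.9 kcal/mol stands for the one at ωB97M-V/def2-TZVP, with a margin of 0.5 kcal/mol, as far as that span reaches from the median; the margin is on the shift between the two levels alone, not on how accurate either level is. This step by the rule: -28.2 kcal/mol less 2.9 kcal/mol comes to -31.1 kcal/mol; the calculation at ωB97M-V/def2-TZVP has -31.2 kcal/mol; 0.1 kcal/mol apart, inside the margin.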